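I start with what is drawn: `COC(=O)C[C:5]#[N+:1][CH-:4]/[CH:2]=[CH:8]/C>>COC(=O)C[C:5]1=[N:1][CH:4]=[CH:2][C@H:8]1C`. I read the left side atom by atom. C5 carries a methylene that bears the ester group. C5 is triple-bonded to N1, and N1 has the formal plus charge. N1 is joined to C4, which has one hydrogen and the formal minus charge. C4 is joined to C2, and C2 is double-bonded to C8. C8 bears the methyl group. So the ester group stands one carbon away from C5, and the methyl group stands directly on C8. On the right, five atoms make a ring: C5, N1, C4, C2 and C8. Both formal charges are gone.

The step drawn here, read from left to right, is a 1,5-electrocyclisation of a C-vinyl nitrile ylide.

Now I list the changes. One bond forms: C5-C8 closes the ring. C4-C2 rises to a double bond. C2-C8 drops to a single bond. C5-N1 drops from a triple bond to a double bond. C4-N1 is drawn single on both sides, and I leave it for the calculation.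

That leaves my questions. How long is the new bond at the saddle point? How far has it come? Do the other bonds move with it? Does either end of the new bond change its charge? How high is the climb, and where does it end?

I take the new bond. The optimised saddle point has a C5-C8 distance of 2.45 Å at the transition state, and the product end has a C5-C8 distance of 1.52 Å at the product end of the path. For the scale of progress I need a convention: bond orders are Wiberg bond orders in the IAO basis and charges are IAO charges, at B3LYP-D3(BJ)/def2-SVP. The saddle point carries a bond order of 0.30 for C5-C8 at the transition state. C5-C8 has covered 24% of the way to its product bond order. The saddle point is early.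

Next I look along the chain from N1 to C8. Here I find a bond order of 1.33 for C4-C2 at the transition state, a bond order of 1.56 for C2-C8 and a bond order of 1.42 for C4-N1. Along the path the bonds change in one stage.

Now the two ends of the new bond. The calculation places a charge of -0.05 e on C5 at the reactant end of the path and a charge of 0.02 e on C5 at the transition state. At the other end it places a charge of -0.12 e on C8 at the reactant end of the path and a charge of -0.13 e on C8 at the transition state.

I turn to the energy. Energies are given in electronic energy at ωB97M-V/def2-TZVP//B3LYP-D3(BJ)/def2-SVP in the gas phase and a barrier is counted from the reactant at its lowest located minimum, unless something else is named. The climb comes out as a 10.2 kcal/mol barrier at ωB97M-V/def2-TZVP//B3LYP-D3(BJ)/def2-SVP in the gas phase, in electronic energy, above the reactant at its lowest located minimum. The step ends with a reaction energy of -48.7 kcal/mol at ωB97M-V/def2-TZVP//B3LYP-D3(BJ)/def2-SVP in the gas phase, in electronic energy, between the reactant and the product, each at its lowest located minimum.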